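A: Take the bonds to be made and broken in `C[C@@H:5]1[CH:8]=[C:9](OC(F)(F)F)[CH2:2][C:7](=O)[O:3]1>>C/[CH:5]=[CH:8]/[C:9](OC(F)(F)F)=[CH2:2].O=[C:7]=[O:3]`. C2-C7 breaks and C5-O3 breaks, and no bond forms between two atoms that were apart.

B: So the ring opens at two places?

A: Yes. The reactant `C[C@@H:5]1[CH:8]=[C:9](OC(F)(F)F)[CH2:2][C:7](=O)[O:3]1` is a six-membered unsaturated lactone: O3 stands between C5 and the carbonyl carbon C7, C7 is joined to the methylene carbon C2, C2 to C9, C9 to C8 by the double bond, and C8 is bonded to C5.

B: Where are the substituents?

A: C5 bears the methyl group and is the stereocentre, and C9 bears the trifluoromethoxy group. C7 also carries the carbonyl oxygen, which has no label.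

B: Cut C2-C7 and C5-O3, and what leaves?

A: C7 departs with O3 and the carbonyl oxygen, and those three atoms are carbon dioxide, `O=[C:7]=[O:3]`. O3-C7 rises to a double bond in that fragment.

B: And the four carbons that stay behind?

A: They form the chain C5, C8, C9, C2, which is the diene `[CH2:2]=[C:9](/[CH:8]=[CH:5]/C)OC(F)(F)F`. C2-C9 rises to a double bond, C8-C5 rises to a double bond, and C9-C8 drops to a single bond.

B: Do the two substituents keep their carbons?

A: Both stay where they were: the trifluoromethoxy group stands on the inner diene carbon C9, next to the methylene end C2, and the methyl group stands on the other terminus, C5. C5 stops being a stereocentre, and the C8-C5 double bond is drawn trans. Two bonds break and four change order, all in the same step.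

B: How high is the barrier for that step?

A: Energies are electronic, at B3LYP-D3(BJ)/def2-SVP; the barrier is counted from the minimum at the reactant end of the path; each number in a solvent rests on single points at the gas-phase geometries and is set against the gas phase; 0.5 kcal/mol or less counts as about the same. For this step the calculation finds a barrier of 33.0 kcal/mol in the gas phase.

B: In the conductor-like model acetonitrile lowers the barrier by 3.3 kcal/mol and toluene lowers it by 1.6 kcal/mol.

A: In SMD acetonitrile lowers the barrier by 2.3 kcal/mol and toluene lowers it by 0.8 kcal/mol.

B: For acetonitrile SMD leaves the barrier 1.0 kcal/mol above the conductor-like model's, the larger of the two gaps between the models.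

A: Charges are IAO charges.

B: The labelled atoms are the ring atoms of the reactant as drawn, C5, C8, C9, C2, C7 and O3, and at them C2-C7 and C5-O3 break, C2-C9, C8-C5 and O3-C7 rise to double bonds, and C9-C8 drops to a single bond.

A: The labelled atoms bear 0.26 e more charge, whatever its sign, at the transition state than at the reactant end of the path. Of every 100 steps computed alike whose labelled atoms bear over 0.10 e more charge, signs aside, at the transition state, acetonitrile in the conductor-like model lowers the barrier in 64, leaves it about the same in 21 and raises it in 15: this step is one of the 64 with the lower barrier; in SMD acetonitrile lowers this step's barrier.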